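Both reactions join the same dipole, `C[C:9]#[N+:2][O-:1]`, to a nitroalkene, and the drawn structures already show where the difference lies. In `CC/[CH:6]=[CH:5]/[N+](=O)[O-]` and in `CO/[CH:6]=[CH:5]/[N+](=O)[O-]` the nitro group sits on C5 and the varied group sits on C6: an ethyl group in one member, a methoxy group in the other. The new ring closes through C9-C6 and O1-C5, the two bonds that form, while C6-C5 drops to a single bond and C9-N2 drops to a double bond. That ring has five atoms: C9, N2, O1, C5 and C6. The varied group therefore stands directly on an atom that receives a new bond, next to the carbon that bears the nitro group.

From these structures the forecaster reasoned that the carbon end of the dipole would engage an electrophilic C6, mistaking C9 for the nucleophilic end, which in a nitrile oxide is the oxygen. It expected C6 to stay strongly electrophilic with ethyl attached. The forecaster expected methoxy to give a push-pull alkene, with the oxygen lone pair feeding density through the double bond toward the nitro group. It argued that this conjugation would be given up as C6 pyramidalized, and that C6 would be much less electrophilic. The forecaster concluded that the ethyl member should have the lower barrier by a moderate margin.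

As a convention, barriers are counted from the separated molecules; unless something else is named they are given in electronic energy, in the gas phase, at ωB97M-V/def2-TZVP//B3LYP-D3(BJ)/def2-SVP. The blind forecast that the ethyl member would have the lower barrier holds: the barrier in electronic energy above the separated molecules at ωB97M-V/def2-TZVP//B3LYP-D3(BJ)/def2-SVP in the gas phase for the methoxy member, 17.7 kcal/mol, is higher than that for the ethyl member, 13.4 kcal/mol. In the calculation, the barrier in electronic energy above the separated molecules at ωB97M-V/def2-TZVP//B3LYP-D3(BJ)/def2-SVP in the gas phase of the methoxy member lies 4.3 kcal/mol above that of the ethyl member. On the size of that difference, the blind forecast of 2.5 kcal/mol for the gap by which the ethyl member would lie below the other, both barriers taken in electronic energy above the separated molecules at ωB97M-V/def2-TZVP//B3LYP-D3(BJ)/def2-SVP in the gas phase, came out 1.8 kcal/mol too small, which counts as a hit.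

The varied group stands on C6. The bond to ask about next is C9-C6. C9-C6 at the transition state of the methoxy member, 2.02 Å, is shorter than that bond at the transition state of the ethyl member, 2.12 Å. Then comes the other forming bond: O1-C5 at the transition state of the ethyl member, 2.32 Å, is longer than that bond at the transition state of the methoxy member, 2.28 Å. For progress along each bond, bond orders are Wiberg bond orders in the IAO basis, at B3LYP-D3(BJ)/def2-SVP. C9-C6 is further along than O1-C5 at the transition state of the methoxy member. Across the pair, the two members are about the same in the mean share of their change in bond order that the two forming bonds have made and the synchronicity, all at the transition state. On the position along the path, the transition state is early in both members.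

Where the step ends is the next point: the reaction energy in electronic energy between the separate, relaxed molecules of the two sides at ωB97M-V/def2-TZVP//B3LYP-D3(BJ)/def2-SVP in the gas phase for the ethyl member, -49.0 kcal/mol, is lower than that for the methoxy member, -43.0 kcal/mol. A second comparison of the two barriers comes from the geometry's own level: the barrier in electronic energy above the separated molecules at B3LYP-D3(BJ)/def2-SVP in the gas phase for the methoxy member, 13.0 kcal/mol, is higher than that for the ethyl member, 8.9 kcal/mol.

Does the C9-C6 distance at the transition state go along with the barrier in this pair?

In this pair the lower barrier in electronic energy above the separated molecules at ωB97M-V/def2-TZVP//B3LYP-D3(BJ)/def2-SVP in the gas phase goes with the longer C9-C6 distance at the transition state.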